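The isopropyl member: `CC(C)[C:2]1=[C:5](Cl)[C:4](=[O:6])[C:3](=[O:10])[O:1]1>>CC(C)[C:2]([C:5](Cl)=[C:4]=[O:6])=[O:1].[C-:3]#[O+:10]`. The 1,3-dioxolan-2-yl member: `Cl[C:5]1=[C:2](C2OCCO2)[O:1][C:3](=[O:10])[C:4]1=[O:6]>>[O+:10]#[C-:3].Cl[C:5]([C:2](C1OCCO1)=[O:1])=[C:4]=[O:6]`. Taken from left to right as drawn, the one reaction is a loss of carbon monoxide from a furan-2,3-dione to an alpha-oxoketene and so is the other.

Same in both: the left-hand side is one molecule, with a ring of five atoms running O1, C2, C5, C4, C3, chlorine on C5, O6 on C4 and O10 on C3. The right-hand side holds two molecules: the open-chain alpha-oxoketene and carbon monoxide, made of C3 and O10. Two bonds break, O1-C3 and C3-C4, and that ring is gone. No new bond joins atoms that were apart on the left-hand side. O1-C2 rises to a double bond, making C2 a ketone carbon. C4-C5 rises to a double bond, and C5-C2 drops to a single bond. C3-O10 is a double bond on the left-hand side and a triple bond on the right-hand side.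

The changed group stands on C2. In the isopropyl member it is an isopropyl group, bound through its central carbon. In the 1,3-dioxolan-2-yl member it is a five-membered ring with two oxygens, bound through the carbon between them. On each side of both reactions the group sits on C2, an atom whose bonds change, next to O1 of the broken O1-C3 bond; C3-C4 lies further off.

Lower means further towards the negative; at 1.0 kcal/mol or less apart, two reaction energies are too close to call; only the level changes; the reaction energies stay electronic and in the gas phase; the same structures, those optimised at B3LYP-D3(BJ)/def2-SVP, are used at both levels; for both members the reaction energy is taken between the separate, relaxed molecules of the two sides, right-hand side less left-hand side. The reaction energies at B3LYP-D3(BJ)/def2-SVP are 25.3 kcal/mol (the isopropyl member) and 20.6 kcal/mol (the 1,3-dioxolan-2-yl member); the two differ by 4.7 kcal/mol, with the 1,3-dioxolan-2-yl member the lower. At B3LYP-D3(BJ)/def2-TZVP the isopropyl member shows a reaction energy of 19.7 kcal/mol, the 1,3-dioxolan-2-yl member one of 13.9 kcal/mol: a difference of 5.8 kcal/mol, and the 1,3-dioxolan-2-yl member lies lower. The difference, the 1,3-dioxolan-2-yl member's reaction energy less the isopropyl member's, is what a formal exchange would cost or give: the 1,3-dioxolan-2-yl member's reaction forwards together with the isopropyl member's backwards. Between B3LYP-D3(BJ)/def2-SVP and B3LYP-D3(BJ)/def2-TZVP the shifts in reaction energy are -5.6 kcal/mol for the isopropyl member, -6.7 kcal/mol for the 1,3-dioxolan-2-yl member; with its sign, the difference is -4.7 kcal/mol before and -5.8 kcal/mol after the change, 1.1 kcal/mol apart. The count for this class covers 345 pairs built from 238 reactions: a pair's difference changes by a median of 0.3 kcal/mol, against 6.5 kcal/mol for a reaction energy alone, both as sizes; in eight pairs out of ten the change is 0.7 kcal/mol or less; for the 200 pairs that can be ranked at B3LYP-D3(BJ)/def2-SVP, the ranking at B3LYP-D3(BJ)/def2-TZVP is the same in 190, reversed in none and too close to call in 10; this pair is part of that count. Given a further pair from this class, the difference at B3LYP-D3(BJ)/def2-SVP is kept as the estimate at B3LYP-D3(BJ)/def2-TZVP, with 0.7 kcal/mol either way covering eight cases out of ten; the ranking is kept in 190 of 200 ranked pairs; the 0.3 kcal/mol of a difference compares with 6.5 kcal/mol for a reaction energy on its own: at least double; the counts compare one setting with the other and give no verdict on either level. This pair's own difference changes by 1.1 kcal/mol between the two settings, outside the rule's 0.7 kcal/mol; and the 1,3-dioxolan-2-yl member keeps the lower reaction energy from B3LYP-D3(BJ)/def2-SVP to B3LYP-D3(BJ)/def2-TZVP.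

How often such an estimate holds was counted on some computed cases of the class; for further cases it may hold less often.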